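`COc1ccc(C[S:6][O:2][CH2:3][C:1]#[CH:9])cc1`

Five atoms make up the ring in which the bonds change, S6, O2, C3, C1 and C9, in the reaction `COc1ccc(C[S:6][O:2][CH2:3][C:1]#[CH:9])cc1>>COc1ccc(C[S@:6]([CH:9]=[C:1]=[CH2:3])=[O:2])cc1`. The starting material has sulfur and oxygen joined by a single bond. S6 carries, besides O2, a benzylic methylene group, and the benzene ring of that group bears a methoxy group para to the methylene. O2 carries a three-carbon propargyl chain: C3 is its methylene carbon, attached to O2; C1 is the inner carbon of the alkyne; C9 is the terminal alkyne carbon, with one hydrogen on it. The terminal carbon and the sulfur are the pair that become joined: C9-S6 forms, and at the other side of the ring C3-O2 breaks. Between them the remaining bonds of the ring change their drawn order: C9-C1 drops from a triple to a double bond, C1-C3 rises to a double bond, and O2-S6 rises to a double bond. The product is a sulfoxide carrying an allene on sulfur, with C9 as the carbon bound to S6 and C3 as the allene's methylene end.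

We have computed 38 reactions of this reaction's class ourselves and counted them into a card (a summary in numbers, counted over reactions of one class); as drawn, each of them is a [2,3]-sigmatropic rearrangement of a propargylic sulfenate to an allenyl sulfoxide; without exception they start from a prop-2-ynyl sulfenate whose sulfur stands on a CH2 group. The level is ωB97M-V/def2-TZVP//B3LYP-D3(BJ)/def2-SVP in the gas phase, the energies are electronic, and a barrier counts from the minimum at the reactant end of the path. From 22.3 kcal/mol to 24.0 kcal/mol run the middle eight tenths of the card's barriers; the median of all is 23.1 kcal/mol. For a member left out, the estimate by the others' median lies 0.5 kcal/mol from its calculated barrier on the mean; it comes within two kcal/mol for 100% of the members. Estimated from the other members alone, this reaction's barrier is 23.2 kcal/mol. The calculation on this reaction itself puts the barrier at 21.7 kcal/mol. Held against the range that eight in ten of the card's barriers fill, this barrier lies under its lower end. The estimate stands 1.5 kcal/mol too high, which is larger than the 0.5 kcal/mol that the card errs by on the mean. At the saddle point, C9-S6 spans 2.27 Å to 2.37 Å over the card's middle eight tenths, is estimated at 2.32 Å and calculated at 2.19 Å; C3-O2 spans 1.83 Å to 1.94 Å over the card's middle eight tenths, is estimated at 1.87 Å and calculated at 1.77 Å.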